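In ethyl azide, `CC[N:2]=[N+:7]=[N-:5]`, an ethyl group sits on N2, one end of the chain N2, N7, N5, and N5 at the other end bears no substituent. N7 carries a formal positive charge and N5 a formal negative charge. In the alkyne `[CH:1]#[C:6]COC(=O)OC`, C1 bears one hydrogen, and C6 bears a methylene group whose oxygen belongs to a carbonate; the second single-bonded oxygen of the carbonate carries a methyl group. As drawn, the reaction is `CC[N:2]=[N+:7]=[N-:5].COC(=O)OC[C:6]#[CH:1]>>CC[n:2]1[n:7][n:5][cH:1][c:6]1COC(=O)OC`. As drawn, from left to right, this step is a 1,3-dipolar cycloaddition of an azide to an alkyne. Two bonds form: N2-C6 joins the ethyl-bearing nitrogen to the carbon with the methylene group, and N5-C1 joins the unsubstituted nitrogen to the carbon with the hydrogen. C6-C1 is a triple bond in the alkyne and a ring bond in the product `CCn1nncc1COC(=O)OC`. That product is a five-membered triazole ring of three nitrogens and two carbons, with no formal charge. The ethyl group and the methylene group stand on neighbouring ring atoms. Nothing was optimised in a solvent model: the gas-phase geometries are kept, and the energy in such a model is computed on them as they are; all barriers rest on electronic energies from B3LYP-D3(BJ)/def2-SVP; the zero of every barrier is the separated molecules. This step's barrier is 13.3 kcal/mol in a conductor-like polarizable continuum model of acetonitrile and 12.4 kcal/mol in the SMD (solvation model based on density) continuum model of acetonitrile, and the shift is -0.9 kcal/mol. Across the 465 steps counted in this class, the barrier shifts by a median of -1.1 kcal/mol, in eight of ten steps by -1.3 kcal/mol to -0.8 kcal/mol; this step, itself counted, lies within that span. With a further step of the class in view, the estimate of the barrier in the SMD model of acetonitrile is the value in the conductor-like model of acetonitrile less 1.1 kcal/mol, plus or minus 0.3 kcal/mol, the farthest that the span runs from its median; such a margin leaves each model's own error aside. Worked through for this step, 13.3 kcal/mol less 1.1 kcal/mol equals 12.2 kcal/mol, while the SMD model of acetonitrile gives 12.4 kcal/mol, so that 0.2 kcal/mol lies between the two, inside the margin; the barrier in the conductor-like model of acetonitrile, left as it is, lies 0.9 kcal/mol from the value computed in the SMD model of acetonitrile.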